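`CCC[C:10]1=[CH:12][CH:13]=[C:9](C)[CH2:1][CH2:4]1.Cl[C:8]#[CH:7]`

The bonds H1-C7 and H4-C8 have to be made and the bonds H1-C1 and C4-H4 broken in `CCC[C:10]1=[CH:12][CH:13]=[C:9](C)[CH2:1][CH2:4]1.Cl[C:8]#[CH:7]>>CCC[c:10]1[cH:12][cH:13][c:9](C)[cH:1][cH:4]1.Cl[CH:8]=[CH2:7]`: how high is the barrier of this step, and what margin belongs on a further step of its class? As drawn, from left to right, this step is a transfer of two hydrogens from a cyclohexadiene to an alkyne, drawn as one step. The cyclohexadiene `CCC[C:10]1=[CH:12][CH:13]=[C:9](C)[CH2:1][CH2:4]1` is a six-membered carbon ring that runs C1, C4, C10, C12, C13, C9 and back to C1. C1 and C4 are adjacent methylene carbons; H1 is one of the two hydrogens on C1, and H4 is one of the two on C4. The two double bonds of the ring are C10-C12 and C13-C9. C10 carries a propyl group and C9 a methyl group. The alkyne `[CH:7]#[C:8]Cl` has the triple bond C7-C8; C8 carries chlorine and C7 one hydrogen. H1 ends on C7 and the former H4 on C8, and both hydrogens come from neighbouring ring atoms. New in the products are the benzene ring of `CCC[c:10]1[cH:12][cH:13][c:9](C)[cH:1][cH:4]1`, in which C1 and C4 each bear one hydrogen, and the alkene `[CH2:7]=[CH:8]Cl`, in which C7-C8 drops to a double bond, with chlorine and the former H4 on C8 and two hydrogens, H1 among them, on C7. The class here is one where two molecules meet at the saddle point; the barriers stand above the separated molecules, and B3LYP-D3(BJ)/def2-SVP supplied energies, geometries and harmonic frequencies, for ideal gases at 298.15 K, 1 atm each. To the electronic barrier are added the changes in zero-point energy and thermal enthalpy and the entropy term, which is minus the temperature times the change in entropy. This step's correction, +7.4 kcal/mol, is the barrier in free energy, 28.8 kcal/mol, less the electronic barrier, 21.4 kcal/mol. Taken alone the entropy term amounts to +10.8 kcal/mol; joining two freely moving molecules into one unit at the saddle point trades translation and rotation for vibration. The class is counted over 46 steps: their median correction is +7.6 kcal/mol, and four in five of them fall between +7.1 kcal/mol and +9.1 kcal/mol; the step told here lies inside that range. An estimate for a further step of the class: its electronic barrier and 7.6 kcal/mol on top, give or take 1.5 kcal/mol; at least four counted steps in five bear that out. The rule's answer for this step is 29.0 kcal/mol, the calculated barrier 28.8 kcal/mol; they part by 0.2 kcal/mol: inside the margin. On the same geometries the more reliable ωB97M-V/def2-TZVP gives this step an electronic barrier of 32.4 kcal/mol.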